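What the forecaster could see were the structures, the bonds that change, the level and the medium. What it could not see was any number from the calculation. The step as drawn is `[CH:5]#[N+:9][O-:2].COC(=O)[C:1]1=[CH:7]C(=O)C=CC1=O>>COC(=O)[C@:1]12C(=O)C=CC(=O)[C@H:7]1[CH:5]=[N:9][O:2]2`.

The step drawn here, read from left to right, is a 1,3-dipolar cycloaddition of a nitrile oxide to an alkene.

Partner A is `[CH:5]#[N+:9][O-:2]`, which bears O2, C5 and N9, and partner B is `COC(=O)[C:1]1=[CH:7]C(=O)C=CC1=O`, which bears C1 and C7.

What can be read off the drawing? Partner A is a linear chain of three heavy atoms, with C5 carrying one hydrogen at one end, N9 in the middle and O2 at the other end. Partner B is a six-membered ring with two ring carbonyl groups. C1 and C7 are joined by a ring double bond, C1 bears the ester group and C7 bears one hydrogen. In the product C5-C7 and O2-C1 are new bonds, and together with N9 they close a ring of five atoms.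

Which of the two new bonds should be the shorter at the saddle point? The forecaster reasoned that the ring double bond of partner B was strongly electron poor. It reasoned that partner A would donate into the empty orbital of partner B. The forecaster expected that orbital to be concentrated on C7, with the carbon end C5 attaching there. The forecaster thought that this polarization would make the transition state clearly asynchronous. It expected C5-C7 to be well advanced and O2-C1 to be appreciably longer.

How high should the climb be? The forecaster reasoned that so activated a double bond would keep the electronic cost of the step down. It also reasoned that bringing two molecules together would cost a lot of entropy at the standard state.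

What should the transition state look like? The forecaster concluded that both bonds would still be long and that the rings would be barely pyramidalized. It therefore expected the transition state to lie early on the path.

Now the calculation, and first the carbon-carbon bond. The optimised saddle point shows C5-C7 measuring 2.08 Å at the transition state. The forecast of 2.15 Å for C5-C7 turned out 0.07 Å too long, which counts as a hit.

The carbon-oxygen bond is next. The same structure has O2-C1 measuring 2.41 Å. The forecast of 2.45 Å for O2-C1 turned out 0.04 Å too long, which counts as a hit.

What do these lengths stand beside? The yardsticks are C5-C7 measuring 1.51 Å at the product end of the path and O2-C1 measuring 1.45 Å.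

How far have the bonds come in electronic terms? Here bond orders are Wiberg bond orders in the IAO basis and charges are IAO charges, at B3LYP-D3(BJ)/def2-SVP. The saddle point carries a bond order of 0.36 for C5-C7 at the transition state and a bond order of 0.18 for O2-C1. Among the bonds present from the outset, it has a bond order of 2.12 for C5-N9, a bond order of 1.47 for C7-C1 and a bond order of 1.46 for N9-O2. Put as progress, C5-C7 stands at 36% of its change in bond order, and O2-C1 stands at 19% of its change in bond order. The two forming bonds have made 27% of their change in bond order on average. The blind forecast that the transition state would be early holds: the transition state is early.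

What does it cost to bring the partners into this shape? The energies now need their footing: the setting, unless another is named: free energy (harmonic, 1 M), ωB97M-V/def2-TZVP//B3LYP-D3(BJ)/def2-SVP, the gas phase, with a barrier measured from the separated molecules. Partner A asks for 16.7 kcal/mol of electronic energy to distort partner A into its transition-state shape at B3LYP-D3(BJ)/def2-SVP in the gas phase. Partner B asks for 5.1 kcal/mol of electronic energy to distort partner B into its transition-state shape at B3LYP-D3(BJ)/def2-SVP in the gas phase. Against this cost stands an electronic interaction energy of -18.0 kcal/mol between the two distorted partners at the transition state at B3LYP-D3(BJ)/def2-SVP in the gas phase.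

How high is the climb, then, and what does the whole step release? In electronic terms the saddle point stands at a barrier that comes to 3.9 kcal/mol in electronic energy above the separated molecules at B3LYP-D3(BJ)/def2-SVP in the gas phase. Over the whole step the balance comes to a reaction energy of -28.6 kcal/mol in free energy (harmonic, 1 M) between the separate, relaxed molecules of the two sides at ωB97M-V/def2-TZVP//B3LYP-D3(BJ)/def2-SVP in the gas phase. The free-energy climb remains, level by level. Keeping the structures of the saddle point and of the minima on both sides as B3LYP-D3(BJ)/def2-SVP gave them, the barrier in free energy (harmonic, 1 M) above the separated molecules in the gas phase is 14.7 kcal/mol at B3LYP-D3(BJ)/def2-SVP, 20.6 kcal/mol at B3LYP/6-31G(d), 13.9 kcal/mol at PBE0-D3(BJ)/def2-SVP, 16.8 kcal/mol at PBE0-D3(BJ)/def2-TZVP and 19.8 kcal/mol at ωB97M-V/def2-TZVP. The blind forecast of 19.0 kcal/mol for the barrier in free energy (harmonic, 1 M) above the separated molecules at ωB97M-V/def2-TZVP//B3LYP-D3(BJ)/def2-SVP in the gas phase turned out 0.8 kcal/mol too low, which counts as a hit.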